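`Fc1ccc([C:6]#[N+:5][N-:3][CH:9]=[CH2:4])cc1`

In the reactant, a para-fluorophenyl ring sits on C6 and a vinyl group sits on N3, with N5 linking the two: `Fc1ccc([C:6]#[N+:5][N-:3][CH:9]=[CH2:4])cc1>>Fc1ccc([C:6]2=[N:5][N:3]=[CH:9][CH2:4]2)cc1`. As drawn, from left to right, this step is a 1,5-electrocyclisation of an N-vinyl nitrile imine.

The reactant is an open chain of five heavy atoms, C6, N5, N3, C9 and C4, and the aryl group is its one substituent apart from the hydrogens. C6 is bound to the aryl ring and joined to N5 by a triple bond. N5 carries a formal positive charge and N3 a formal negative charge, which leaves the molecule neutral overall. N3 has two neighbours, N5 and C9. C9 carries one hydrogen and is double-bonded to C4, a methylene end with two hydrogens. C6 and C4 are the two termini of the chain, and these are the atoms that must join.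

The one bond that forms is C6-C4, and it closes a five-membered ring. C6-N5 drops from a triple to a double bond. C9-C4 drops to a single bond. N3-C9 rises to a double bond. N3-N5 is drawn as a single bond on both sides of the arrow. What is new in the product is this ring, which holds two carbon-nitrogen double bonds on either side of the nitrogen-nitrogen link and has the methylene group C4 between C6 and C9. The aryl group remains on C6, and both formal charges are gone.

Electronic energies in the gas phase, barriers from the reactant at its lowest located minimum; both levels on geometries from B3LYP-D3(BJ)/def2-SVP. 17.0 kcal/mol at B3LYP-D3(BJ)/def2-SVP, 12.7 kcal/mol at ωB97M-V/def2-TZVP: this step's barrier moves by -4.3 kcal/mol between the two. The 100 steps of its class computed alike show -3.4 kcal/mol in the median for that change, eight of ten between -4.6 kcal/mol and -2.9 kcal/mol: this step lies inside that span. Add the class's median to a barrier at B3LYP-D3(BJ)/def2-SVP: in eight of ten or more of these steps the sum lay within 1.2 kcal/mol of the barrier at ωB97M-V/def2-TZVP; on a next step of the class allow for as much. For this step the sum is 13.6 kcal/mol and the barrier at ωB97M-V/def2-TZVP 12.7 kcal/mol: 0.9 kcal/mol apart, within the allowance; without the median added the miss is 4.3 kcal/mol; this step is itself among the 100 steps counted.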